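The one bond that has to be broken in `C[C:7]1=[CH:1][C:2](=O)[C@@:6]1(C)c1ccncc1>>C/[C:7]([CH:1]=[C:2]=O)=[C:6](\C)c1ccncc1` is C2-C6, and the drawn change forms no bond between atoms that were apart. As drawn, from left to right, this step is an electrocyclic ring opening of a cyclobutenone to a vinylketene.

The reactant `C[C:7]1=[CH:1][C:2](=O)[C@@:6]1(C)c1ccncc1` contains a four-membered ring made of four carbon atoms, linked in the order C7, C1, C2, C6, with C6 bonded back to C7. C7 and C1 share the double bond of this ring. C1 carries the one hydrogen atom on the ring, and C7 carries a methyl group. C2 is the carbonyl carbon: it bears a doubly bonded oxygen atom and has C1 and C6 as its two carbon neighbours. C6 is the saturated ring atom and a quaternary stereocentre. Beyond its ring bonds to C2 and C7, it bears a methyl group and a pyridyl group, attached through the ring carbon opposite the nitrogen atom. The pyridine ring, both methyl groups and the carbon-oxygen bond stay as drawn, and every change lies in the four-membered ring.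

All four bonds of that ring change. C2-C6 breaks, which opens the ring between the carbonyl carbon and the quaternary carbon. C2-C1 rises to a double bond. C1-C7 drops to a single bond. C7-C6 rises to a double bond.

The product `C/[C:7]([CH:1]=[C:2]=O)=[C:6](\C)c1ccncc1` is an open chain with two new double bonds. C2 now stands between C1 and the oxygen atom as the central carbon of a ketene unit, and C6, now trigonal, bears its methyl and pyridyl groups on the new alkene, whose two methyl groups lie on the same side as drawn.

B3LYP-D3(BJ)/def2-SVP for energies, geometries and harmonic frequencies alike, an ideal gas at 298.15 K and 1 atm; in this class one molecule passes through the saddle point, and barriers count from the minimum at the reactant end of the path. The Gibbs free energy of activation is the electronic barrier plus the changes in zero-point energy and thermal enthalpy, plus the entropy term, which is minus the temperature times the change in entropy. In electronic energy 24.6 kcal/mol, in free energy 22.3 kcal/mol: this reaction's correction comes to -2.3 kcal/mol. One molecule keeps its translation and nearly all its rotation: the entropy term alone comes to -0.6 kcal/mol. In the 96 reactions counted for this class the median correction is -1.4 kcal/mol, four in five from -2.0 kcal/mol to -1.0 kcal/mol; here it lies under that range. Taking 1.4 kcal/mol off the electronic barrier of each of these reactions gave the one in free energy to within 0.6 kcal/mol in at least four cases in five: the margin to keep. What the median correction gives here, 23.2 kcal/mol, misses the computed 22.3 kcal/mol by 0.9 kcal/mol: outside the margin.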